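Read the drawing before anything else. In `COC(=O)[CH:7]=[N+:6]=[N-:8]` the ester group sits on C7, the carbon end of the chain C7, N6, N8, and C7 also keeps one hydrogen. N8 is the bare nitrogen end of that chain. In `CC[C:2]#[CH:4]` the ethyl group sits on C2 of the triple bond, and C4 carries only a hydrogen.

Each end of the chain has to bond to one carbon of the triple bond, so two products can be drawn, and each holds a ring of five atoms. The route named substituted carbon at nitrogen is `COC(=O)[CH:7]=[N+:6]=[N-:8].CC[C:2]#[CH:4]>>CC[C:2]1=[CH:4][C@H:7](C(=O)OC)[N:6]=[N:8]1`. Here C7-C4 forms and N8-C2 forms, giving `CC[C:2]1=[CH:4][C@H:7](C(=O)OC)[N:6]=[N:8]1`. The route named substituted carbon at carbon pairs the atoms the other way: C7-C2 forms and N8-C4 forms, giving `CC[C:2]1=[CH:4][N:8]=[N:6][C@H:7]1C(=O)OC`. Each route makes one carbon-carbon bond and one nitrogen-carbon bond. For anyone planning this ring, the practical question is where the ethyl group ends up. In one product the carbon bearing the ethyl group is bonded straight to the carbon bearing the ester group, and in the other C4 stands between them.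

The forecaster reasoned that C7 would be the nucleophilic end and N8 the weaker end. It thought that the ethyl group would push density toward C4 and leave C4 the site most willing to accept C7, a premise that is probably mistaken, since such a push makes C4 the more nucleophilic carbon of the triple bond, not the better acceptor. From that premise it judged that C2 would be better matched with N8. The forecaster argued that the carbon-carbon bond would be the shorter one in the transition state and would feel the substituents the most. It reasoned that C2 on C7 would bring the ethyl group up against the ester group, and that C2 on N8 would keep the two apart. The forecaster expected that the substituted carbon at nitrogen path would have the lower barrier.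

The level is ωB97M-V/def2-TZVP//B3LYP-D3(BJ)/def2-SVP in the gas phase, the energies are given in electronic energy and a barrier is counted from the separated molecules, unless something else is named. On the barriers, the blind forecast that the substituted carbon at nitrogen path would have the lower barrier does not hold: the barrier in electronic energy above the separated molecules at ωB97M-V/def2-TZVP//B3LYP-D3(BJ)/def2-SVP in the gas phase on the substituted carbon at nitrogen path, 19.5 kcal/mol, and that on the substituted carbon at carbon path, 20.3 kcal/mol, are about the same.

Now to the geometry. At each transition state the reacting atoms form a ring of five atoms, and in both the ester's carbonyl group is s-trans to the reacting C7-N6 double bond. The optimised structure on one route has C7-C4 at 2.20 Å and N8-C2 at 2.28 Å at the transition state of the substituted carbon at nitrogen path. Its rival has C7-C2 at 2.27 Å and N8-C4 at 2.20 Å at the transition state of the substituted carbon at carbon path. The guess that the carbon-carbon bond would be the shorter one does not hold on this path, though it does on the other.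

Set side by side, the barrier in electronic energy above the separated molecules at ωB97M-V/def2-TZVP//B3LYP-D3(BJ)/def2-SVP in the gas phase of the substituted carbon at carbon path and that of the substituted carbon at nitrogen path lie 0.8 kcal/mol apart, which counts as about the same. The substituted carbon at nitrogen path and the substituted carbon at carbon path lie too close to name a winner.

What, then, can be told apart at the two saddle points? The bond orders are of Wiberg's kind, in the IAO basis, at B3LYP-D3(BJ)/def2-SVP. How far have the forming bonds come? The mean share of their change in bond order that the two forming bonds have made at the transition state of the substituted carbon at nitrogen path, 28%, and that at the transition state of the substituted carbon at carbon path, 29%, are about the same. The transition state is early in both paths. Do the two new bonds keep pace with each other? The synchronicity at the transition state of the substituted carbon at carbon path, 0.97, is larger than that at the transition state of the substituted carbon at nitrogen path, 0.90. Looking at the pair on that route alone, C7-C2 and N8-C4 are about equally far along at the transition state of the substituted carbon at carbon path.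

Now the products. For the two rings, the reaction energy in electronic energy between the separate, relaxed molecules of the two sides at ωB97M-V/def2-TZVP//B3LYP-D3(BJ)/def2-SVP in the gas phase on the substituted carbon at nitrogen path, -48.6 kcal/mol, and that on the substituted carbon at carbon path, -48.1 kcal/mol, are about the same. A second pair of barriers remains: the barrier in electronic energy above the separated molecules at B3LYP-D3(BJ)/def2-SVP in the gas phase on the substituted carbon at nitrogen path, 15.7 kcal/mol, and that on the substituted carbon at carbon path, 15.9 kcal/mol, are about the same.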